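Read the reactant `C[CH:8](C)[C:6](C)(C)[NH:1][CH3:3]` as drawn. N1 is a secondary amine nitrogen that carries a methyl group, C3, and a carbon with four heavy-atom neighbours, C6. C6 bears two methyl groups, N1 and the isopropyl carbon C8. H3 is one of the three hydrogens on C3. On the product side stand two molecules: propane, `C[CH2:8]C`, and a fragment drawn with separated formal charges, `C[C-:6](C)[NH+:1]=[CH2:3]`, positive on N1 and negative on C6.

Setting the two drawings side by side gives the bookkeeping. C6-C8 breaks, C3-H3 breaks, and C8-H3 forms. C3-N1 rises to a double bond in the drawing. The reacting atoms H3, C3, N1, C6 and C8 make a ring of five atoms at the transition state.

What would one expect from the structures alone? The forecaster reasoned that the charge-separated fragment gets no help from the two methyl groups on its anionic carbon, and it reasoned that the product side should therefore be costly to reach. The forecaster concluded that the barrier should be very high. The forecaster argued that the electron pair of the carbon-carbon bond would have to shift largely onto C6 before C8 could take up the hydrogen, so that bond should be strongly stretched at the saddle point. The new bond from C8 to H3 was expected to be noticeably stretched compared with a finished bond. The forecaster inferred that the carbon-carbon cleavage would be further along than the new bond to hydrogen.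

Now the geometry of the saddle point itself. The calculation gives 1.49 Å for C8-H3 and 2.64 Å for C6-C8 and 1.33 Å for C3-H3 at the transition state. On the new bond to hydrogen: the forecast of 1.50 Å for C8-H3 is 0.01 Å longer than the calculated value and counts as a hit. On the carbon-carbon distance: the forecast of 2.25 Å for C6-C8 is 0.39 Å shorter than the calculated value.

Distances alone do not say how much bonding is left, and for that a definition is needed: by bond order is meant the Wiberg bond order in the IAO basis, by charge the IAO charge, at B3LYP-D3(BJ)/def2-SVP on the data set's geometries. The calculation gives a bond order of 0.30 for C6-C8 at the transition state and a bond order of 0.55 for C3-H3. For the two breaking bonds, at the transition state, C3-H3 is less advanced than C6-C8. In shares of the change: C6-C8 stands at 69% of its change in bond order at the transition state, and C3-H3 stands at 42% of its change in bond order. For the forming bond, C8-H3 stands at 42% of its change in bond order. On the cleavage set against the new bond to hydrogen: the blind forecast that C6-C8 would be further along than C8-H3 at the transition state has the numbers leaning in its favour: they put C6-C8 ahead, though not by enough on every measure for a firm call. Over the whole set, on average the three forming and breaking bonds stand at 51% of their change in bond order at the transition state.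

What do the two bonds at nitrogen show at this geometry? The calculation gives a bond order of 1.35 for C6-N1 and a bond order of 1.10 for C3-N1.

Where does the charge sit on the carbons of the splitting bond? The calculation gives a charge of 0.11 e on C6 and a charge of -0.27 e on C8. The forecaster's guess that the electron pair would shift largely onto C6 does not hold at the saddle point, where C8 is the negative carbon of the two.

That leaves the energies, and a word on convention comes with them: what follows is electronic energy at B3LYP-D3/TZVP in the gas phase wherever nothing else is named, with each barrier counted from the reactant as the data set optimised it on its own. The RGD1 data set reports no path followed from this saddle point at a DFT level; it assigned the saddle point to this reaction with a trained classifier; the energies, at B3LYP-D3/TZVP, are the set's own, and the bond orders and charges are ours, at B3LYP-D3(BJ)/def2-SVP on the set's geometries. How high is the climb? The calculation gives a 71.9 kcal/mol barrier in electronic energy at B3LYP-D3/TZVP in the gas phase (above the reactant as the data set optimised it on its own). On the barrier: the blind forecast of 78.0 kcal/mol for the barrier in electronic energy at B3LYP-D3/TZVP in the gas phase (above the reactant as the data set optimised it on its own) lies 6.1 kcal/mol over the calculated value. For the two sides against each other the calculation gives a reaction energy of 39.3 kcal/mol in electronic energy at B3LYP-D3/TZVP in the gas phase (between the molecules of the two sides, each as the data set optimised it on its own). For the back reaction, propane and the charge-separated fragment recombining, the calculation gives a reverse barrier in electronic energy at B3LYP-D3/TZVP in the gas phase (above the separate products, each as the data set optimised it on its own) that comes to 32.5 kcal/mol.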